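`C[C:6]1=[CH:1][CH:5]=[CH:8]C1.O=C[CH:4]=[CH2:3]`

Two carbon-carbon bonds have to be made in this step: C6-C4 forms and C8-C3 forms. No bond is broken outright. C6-C1 drops to a single bond, C5-C8 drops to a single bond and C4-C3 drops to a single bond, while C1-C5 rises to a double bond. The whole change is written `C[C:6]1=[CH:1][CH:5]=[CH:8]C1.O=C[CH:4]=[CH2:3]>>C[C@@:6]12C[C@@H:8]([CH:5]=[CH:1]1)[CH2:3][C@H:4]2C=O`.

The diene `C[C:6]1=[CH:1][CH:5]=[CH:8]C1` is a five-membered carbocycle. C6 carries a methyl group, and C8, the other terminus of the diene unit, carries a hydrogen. The partner `O=C[CH:4]=[CH2:3]` has its aldehyde group on C4, and C3 is a methylene end. In the product `C[C@@:6]12C[C@@H:8]([CH:5]=[CH:1]1)[CH2:3][C@H:4]2C=O` the methyl-bearing C6 is bonded to the aldehyde-bearing C4, and the ring methylene group of the diene has become the one-carbon bridge between C6 and C8. At the saddle point the reacting atoms form a ring of six atoms, and the located structure is the endo one with the enal s-cis.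

For a review of this case the open point is one of method. The saddle point and the minima on both sides were optimised at B3LYP-D3(BJ)/def2-SVP in the gas phase, and every other level was applied as a single point on those structures. How high is the barrier at the level of the geometries, and what does each further level make of it? How much energy does the step release at each?

A convention comes first: barriers are counted from the separated molecules; unless something else is named they are given in electronic energy, in the gas phase, at B3LYP-D3(BJ)/def2-SVP. The optimisation level itself yields a barrier in electronic energy above the separated molecules at B3LYP-D3(BJ)/def2-SVP in the gas phase that comes to 5.2 kcal/mol. For the step as a whole it gives a reaction energy in electronic energy between the separate, relaxed molecules of the two sides at B3LYP-D3(BJ)/def2-SVP in the gas phase that comes to -25.5 kcal/mol.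

The nearest relative by name comes next. Here the calculation finds a barrier in electronic energy above the separated molecules at B3LYP/def2-SVP//B3LYP-D3(BJ)/def2-SVP in the gas phase that comes to 14.8 kcal/mol. As to the difference, set against B3LYP-D3(BJ)/def2-SVP, B3LYP/def2-SVP//B3LYP-D3(BJ)/def2-SVP raises the barrier, counted from the separated molecules, by 9.6 kcal/mol, both in electronic energy in the gas phase. The accompanying value for the step is a reaction energy in electronic energy between the separate, relaxed molecules of the two sides at B3LYP/def2-SVP//B3LYP-D3(BJ)/def2-SVP in the gas phase that comes to -16.4 kcal/mol.

The third level in the series returns a barrier in electronic energy above the separated molecules at M06-2X/6-311+G(d,p)//B3LYP-D3(BJ)/def2-SVP in the gas phase that comes to 8.9 kcal/mol. In this case, set against B3LYP-D3(BJ)/def2-SVP, M06-2X/6-311+G(d,p)//B3LYP-D3(BJ)/def2-SVP raises the barrier, counted from the separated molecules, by 3.7 kcal/mol, both in electronic energy in the gas phase. Its companion quantity is a reaction energy in electronic energy between the separate, relaxed molecules of the two sides at M06-2X/6-311+G(d,p)//B3LYP-D3(BJ)/def2-SVP in the gas phase that comes to -27.8 kcal/mol.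

The fourth and final level supplies a barrier in electronic energy above the separated molecules at ωB97X-D/def2-TZVP//B3LYP-D3(BJ)/def2-SVP in the gas phase that comes to 12.6 kcal/mol. Alongside it stands a reaction energy in electronic energy between the separate, relaxed molecules of the two sides at ωB97X-D/def2-TZVP//B3LYP-D3(BJ)/def2-SVP in the gas phase that comes to -26.2 kcal/mol. For the comparison with the geometries' own level, set against B3LYP-D3(BJ)/def2-SVP, ωB97X-D/def2-TZVP//B3LYP-D3(BJ)/def2-SVP raises the barrier, counted from the separated molecules, by 7.4 kcal/mol, both in electronic energy in the gas phase.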